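`[Pd:2]([C@@H:1](C(OC)=O)[CH2:3]c1c(c(ccc1)Br)NNC(c1cc2cccnc2cc1)=O)(<-[P:5](C)(C)C)[Br:6]`

The organic partner is an alkyl chain held on palladium through C1, which also carries a methyl ester. Its neighbour C3 bears H3 and a benzene ring. On that ring, the carbon next to the attachment point holds a hydrazide nitrogen and the carbon after it holds a bromine, while the carbonyl end of the hydrazide leads on to a quinoline. Here is the step: `[Pd:2]([C@@H:1](C(OC)=O)[CH2:3]c1c(c(ccc1)Br)NNC(c1cc2cccnc2cc1)=O)(<-[P:5](C)(C)C)[Br:6]>>[PdH:2]<-1([Br:6])(<-[CH:3](c2c(c(ccc2)Br)NNC(=O)c2ccc3ncccc3c2)=[CH:1]1C(=O)OC)<-[P:5](C)(C)C`. The step is a beta-hydride elimination at palladium. The ligands of Pd2 at the start include trimethylphosphine and bromide. The neural network potential OrbMol v2 supplied both geometries and energies. Now for the atoms that move. In the drawing Pd2-H3 forms while C3-H3 breaks; C3 joins Pd2 as part of the bound alkene. C1 keeps its ester and C3 keeps its aryl ring throughout, and in both drawings the hydrazide and the quinoline nitrogen have no bond to the metal.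

The drawing leaves some things open, so here are my questions. Does the metal already feel H3 before the step begins? At the start H3 and C3 are held by Pd2 in an agostic contact that is not drawn. What lies across from what around Pd2, and does that arrangement change? At the start C1 stands across Pd2 from P5, at the end the former H3 from Br6, and no rearranged form was computed. Which way do the ester and the aryl ring face once the alkene has formed? At the end the two groups on the bound alkene stand on opposite sides of the double bond.

On to the shape at the three points, beginning with the hydrogen in transit. In the starting form C3-H3 is 1.18 Å, at the top of the barrier 1.72 Å. At the top of the barrier Pd2-H3 is 1.56 Å, in the final form 1.54 Å. Next, the carbon framework. In the starting form Pd2-C3 is 2.31 Å, at the top of the barrier 2.23 Å. Pd2-C1 runs from 2.04 Å in the starting form to 2.16 Å at the top of the barrier and to 2.24 Å in the final form. At the top of the barrier C1-C3 stands at 1.40 Å; it is 1.49 Å in the starting form and 1.37 Å in the final form. Then the ligands. Pd2-P5 goes from 2.34 Å in the starting form to 2.28 Å at the top of the barrier and to 2.24 Å in the final form. Pd2-Br6 passes from 2.44 Å through 2.49 Å at the top of the barrier to 2.52 Å.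

Energies next. OrbMol v2 aims to copy ωB97M-V/def2-TZVPD, and a small network taught at that level on like steps corrected its electronic energies. A caveat to keep in mind: zero-point energy is missing from the electronic energies, while a hydrogen moves in this step. Barriers count from the starting form, in gas-phase electronic energy. The step takes a climb of 5.1 kcal/mol to the saddle point. A single initial conformer stands behind the barrier. Counted from the start, the final form is 3.4 kcal/mol higher. One barrier of the step, forward or back, is near the error of the method. This is a single step of the cycle, from a complex treated as formed.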